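A: The forecaster could see the structures, the two bonds that change, the level and the medium. It could see none of the calculation's numbers. The step as drawn is `CN(Cc1n2c(n([c:2]([Cl:3])c2)-c2c(C)cc(cc2C)C)nc1C(F)(F)F)Cc1ccco1.c1cc[n-:7]n1>>[n:7]1(-[c:2]2n(c3nc(c(CN(Cc4ccco4)C)n3c2)C(F)(F)F)-c2c(cc(C)cc2C)C)nccc1.[Cl-:3]`.

The drawing shows an attack of an anion on a halogen-bearing aromatic carbon.

B: What is there to read off the drawing?

A: C2 carries Cl3 and lies in a five-membered ring. That ring is fused to a second five-membered ring, which bears the trifluoromethyl group. N7 is the anionic nitrogen of the pyrazolide. C2-N7 forms and C2-Cl3 breaks.

B: How did the forecaster judge the substrate?

A: The forecaster reasoned that the fused ring system was electron-rich and that the trifluoromethyl group would help C2 only modestly.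

B: And the attacking partner?

A: The forecaster judged the delocalised pyrazolide a moderate nucleophile. It expected the partners to give up part of their strong ion-dipole contacts in the gas phase. It also expected the ring to lose stabilisation. It thought chloride the more stable anion, and it thought that this would lower the barrier only in part. From these points it guessed a figure for the barrier.

B: What did it picture for the two bonds?

A: It reasoned that the ring could hold little of the charge, and it expected chloride to depart substantially as N7 bonded. It expected the C2-N7 bond to be fairly advanced as well.

B: Now the calculation. What stands behind its numbers?

A: The source of structures and energies is OrbMol v2 (a neural network potential). The scale is gas-phase free energy (1 atm, 298 K, Grimme's treatment of low modes), from the two partners' complex. The barrier counts from one conformer and arrangement of the partners, and a lower one is not ruled out.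

B: What energy does the step release?

A: The step has a reaction energy of -31.0 kcal/mol between the minima at either end, with the products together as one complex.

B: How high is the climb?

A: The calculation arrives at a barrier of 18.2 kcal/mol. The blind guess of 27.0 kcal/mol for the barrier came out 8.8 kcal/mol too high.

B: Then the bonds themselves.

A: GFN2-xTB gave charges and Wiberg bond orders. The two changing bonds show a C2-N7 bond order of 0.46 at the saddle and a C2-Cl3 bond order of 0.89.

B: What are the distances for the nitrogen?

A: The optimised structures give a C2-N7 length of 1.39 Å at the end of the path and a C2-N7 distance of 1.85 Å in the transition state. The guess of 1.80 Å for C2-N7 was 0.05 Å too short.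

B: And for the chlorine?

A: Here the computed geometries show C2-Cl3 measuring 1.70 Å at the reactant end of the path and a C2-Cl3 distance of 1.79 Å at the transition state. The guess of 2.20 Å for C2-Cl3 turned out 0.41 Å too long. The potential mimics ωB97M-V in def2-TZVPD. To match DFT on steps of this kind, the energy of the saddle point was lowered by three tenths of a kcal/mol.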